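In `O=[C:2]=[C:4](F)F` the carbon C2 carries the oxygen and is doubly bonded to C4, which bears two fluorines. In `CC[C:3]#[C:7]C(=O)OC` the triple bond C3-C7 has an ethyl group on C3 and a methyl ester group on C7. The reaction as drawn is `O=[C:2]=[C:4](F)F.CC[C:3]#[C:7]C(=O)OC>>CC[C:3]1=[C:7](C(=O)OC)[C:4](F)(F)[C:2]1=O`. As drawn, from left to right, this step is a [2+2] cycloaddition of a ketene with an alkyne to a cyclobutenone. Two bonds form, C4-C7 and C2-C3, and C4-C2 drops to a single bond while C3-C7 drops to a double bond. In the product the two fluorines on C4 stand next to the ester group on C7, and the ethyl group on C3 stands next to the ring carbon C2 that carries the oxygen. How high is the barrier on the way there, and what does that number become when the kind of energy, the level and the medium are changed? What follows is electronic energy at ωB97M-V/def2-TZVP on geometries from B3LYP-D3(BJ)/def2-SVP in the gas phase, with each barrier counted from the separated molecules, wherever nothing else is named. For this one saddle point the calculation gives a barrier that comes to 9.0 kcal/mol in electronic energy above the separated molecules at ωB97M-V/def2-TZVP//B3LYP-D3(BJ)/def2-SVP in the gas phase.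

The kinds of energy can now be taken one at a time, with the saddle point itself unchanged. Next comes a barrier that comes to 9.3 kcal/mol in electronic energy with zero-point energy above the separated molecules at ωB97M-V/def2-TZVP//B3LYP-D3(BJ)/def2-SVP in the gas phase. After that stands a barrier that comes to 9.1 kcal/mol in enthalpy above the separated molecules at ωB97M-V/def2-TZVP//B3LYP-D3(BJ)/def2-SVP in the gas phase. The quantity that enters the rate expression of transition-state theory is the Gibbs function of the transition state minus that of the separated reactants, each in a chosen standard state. The step has a barrier that comes to 21.6 kcal/mol in free energy (harmonic, 1 atm) above the separated molecules at ωB97M-V/def2-TZVP//B3LYP-D3(BJ)/def2-SVP in the gas phase. A separate treatment of the low modes gives a barrier that comes to 22.5 kcal/mol in free energy (low modes after Grimme, 1 atm) above the separated molecules at ωB97M-V/def2-TZVP//B3LYP-D3(BJ)/def2-SVP in the gas phase. A change of standard state gives a barrier that comes to 19.7 kcal/mol in free energy (harmonic, 1 M) above the separated molecules at ωB97M-V/def2-TZVP//B3LYP-D3(BJ)/def2-SVP in the gas phase. The remaining combination is a barrier that comes to 20.6 kcal/mol in free energy (low modes after Grimme, 1 M) above the separated molecules at ωB97M-V/def2-TZVP//B3LYP-D3(BJ)/def2-SVP in the gas phase.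

What happens when the structures stay fixed and only the method for the energy is exchanged? The barrier in electronic energy above the separated molecules in the gas phase, always with the saddle point and the minima on both sides as optimised at B3LYP-D3(BJ)/def2-SVP, comes to 3.9 kcal/mol at B3LYP-D3(BJ)/def2-SVP, 7.8 kcal/mol at M06-2X/6-311+G(d,p), 6.4 kcal/mol at M06-2X/6-31G(d), 7.7 kcal/mol at ωB97X-D/def2-SVP and 9.0 kcal/mol at ωB97M-V/def2-TZVP. Each of these methods can also be placed against the level of the geometry. Set against B3LYP-D3(BJ)/def2-SVP, M06-2X/6-31G(d)//B3LYP-D3(BJ)/def2-SVP raises the barrier, counted from the separated molecules, by 2.5 kcal/mol; both barriers are in electronic energy in the gas phase. Set against B3LYP-D3(BJ)/def2-SVP, M06-2X/6-311+G(d,p)//B3LYP-D3(BJ)/def2-SVP raises the barrier, counted from the separated molecules, by 3.9 kcal/mol; both barriers are in electronic energy in the gas phase. Set against B3LYP-D3(BJ)/def2-SVP, ωB97X-D/def2-SVP//B3LYP-D3(BJ)/def2-SVP raises the barrier, counted from the separated molecules, by 3.8 kcal/mol; both barriers are in electronic energy in the gas phase.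

Does a surrounding continuum move the saddle point relative to the separated molecules? The barrier, counted from the separated molecules, moves by 0.2 kcal/mol on the way from the gas phase into a conductor-like polarizable continuum model of toluene, at B3LYP-D3(BJ)/def2-SVP, in electronic energy: the two values count as about the same, and the barrier, counted from the separated molecules, moves by 0.4 kcal/mol on the way from the gas phase into the SMD (solvation model based on density) continuum model of toluene, at B3LYP-D3(BJ)/def2-SVP, in electronic energy: the two values count as about the same. The barrier, counted from the separated molecules, moves by 0.4 kcal/mol on the way from the gas phase into a conductor-like polarizable continuum model of acetonitrile, at B3LYP-D3(BJ)/def2-SVP, in electronic energy: the two values count as about the same, and the barrier, counted from the separated molecules, moves by 0.8 kcal/mol on the way from the gas phase into the SMD (solvation model based on density) continuum model of acetonitrile, at B3LYP-D3(BJ)/def2-SVP, in electronic energy: the two values count as about the same.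

Where does the path lead once the saddle point is passed and the four-membered ring is closed? The step has a reaction energy of -68.6 kcal/mol in electronic energy between the minima at the two ends of the path at B3LYP-D3(BJ)/def2-SVP in the gas phase. It also has a reaction energy of -71.0 kcal/mol in electronic energy between the minima at the two ends of the path at ωB97M-V/def2-TZVP//B3LYP-D3(BJ)/def2-SVP in the gas phase.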